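How far apart do the two kinds of reaction energy lie for this step, and in which direction?

Let us begin with the drawing: `C[CH:9]=[C:4]=O.ClC=[C:8]=[O:6]>>C[C@H:9]1[C:4](=O)[O:6]/[C:8]1=C\Cl`.

As drawn, from left to right, this step is a [2+2] cycloaddition of two ketenes to a 4-alkylidene beta-lactone (the diketene type).

On the left stand two ketenes. In methylketene the methyl group sits on C9, the end carbon, and C4 is the central carbon of the ketene unit. In chloroketene C8 is the central carbon, double-bonded to O6, and the chlorine sits on the carbon next to C8. The right side holds one molecule, a four-membered ring made of C9, C4, O6 and C8. Two bonds are new there: C9-C8 joins the end carbon of methylketene to the central carbon of chloroketene, and C4-O6 joins the central carbon of methylketene to the oxygen of chloroketene. C9-C4 drops to a single bond, and C8-O6 drops to a single bond. C9 is now a stereocentre bearing the methyl group, and the chlorine-bearing carbon stands outside the ring, double-bonded to C8, drawn with one fixed geometry.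

Geometries, harmonic frequencies and energies are all computed at B3LYP-D3(BJ)/def2-SVP in the gas phase; each reaction energy is the difference between the separate, relaxed molecules of the two sides: what the product side has, less what the reactant side has; in this class two molecules become one; free energies are for ideal gases at 298.15 K, each species at 1 atm. In electronic energy the reaction energy is -35.7 kcal/mol, in free energy -18.1 kcal/mol: this step's correction comes to +17.6 kcal/mol. +14.3 kcal/mol is the entropy term by itself: two freely moving molecules have become one, which trades translation and rotation for vibration; the rest of the correction, +3.3 kcal/mol, is zero-point energy and thermal enthalpy. Whatever the class, over 22,021 computed steps in which two molecules become one, the largest with 28 non-hydrogen atoms, +18.1 kcal/mol is the median correction, and from +16.1 kcal/mol to +19.7 kcal/mol lie four in five; where no class is known, add 18.1 kcal/mol to the electronic reaction energy and keep a margin of 2.0 kcal/mol. That count is mostly of cycloadditions, though, and a whole class of any kind can lie outside its margin, often at about 15 kcal/mol. Among 134 counted steps of this class the median correction is +17.4 kcal/mol; +16.9 kcal/mol to +18.1 kcal/mol holds four in five; this step lies inside that range. To estimate the reaction energy in free energy of a further step of this class, add 17.4 kcal/mol to its electronic reaction energy and allow 0.7 kcal/mol, that range's farthest reach from its median; what the margin covers is the correction's spread, not the error of a reaction energy. For this step the coarser estimate is -17.6 kcal/mol, the computed value -18.1 kcal/mol: 0.5 kcal/mol away, inside the coarser rule's margin of 2.0 kcal/mol. With the class's median instead, -35.7 kcal/mol plus 17.4 kcal/mol makes -18.3 kcal/mol, 0.2 kcal/mol away from the computed -18.1 kcal/mol, inside the class's margin of 0.7 kcal/mol; of the two the class's rule lands nearer.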